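`[CoH:5]<-1(<-[CH2:2]=[CH:6]1CSc1nc(NC(Nc2ccc(cc2)Br)=O)ns1)(<-[P:4](C)(C)c1ccccc1)(<-[C-:1]#[O+])<-[C-]#[O+]`

Next to Co5 I find H5 and the alkene C2-C6, held side-on. C2 is the end carbon of that alkene, and C6 is the inner one. C6 carries a side chain. A sulfur links it to a thiadiazole ring, and that ring ends in a bromophenyl urea. I set the step down: `[CoH:5]<-1(<-[CH2:2]=[CH:6]1CSc1nc(NC(Nc2ccc(cc2)Br)=O)ns1)(<-[P:4](C)(C)c1ccccc1)(<-[C-:1]#[O+])<-[C-]#[O+]>>[Co:5](<-[C-:1]#[O+])(<-[C-]#[O+])([C@H:6](CSc1snc(NC(=O)Nc2ccc(Br)cc2)n1)[CH3:2])<-[P:4](c1ccccc1)(C)C`. In the end drawing, C6 sits on Co5 and C2 has become a methyl group. As drawn, the step is an insertion of an alkene into a cobalt-hydrogen bond that gives the branched alkyl. In the starting complex Co5 bears dimethylphenylphosphine and two carbon monoxide ligands. Which atoms move? C2-H5 forms while Co5-H5 and Co5-C2 turn into an agostic contact. Does the end drawing tell me everything about H5? At the end H5 and C2 are held by Co5 in an agostic contact, which the drawing does not show. The neural network potential OrbMol v2 supplied both geometries and energies; OrbMol v2 aims to copy ωB97M-V/def2-TZVPD, and a small network trained at this level on similar steps corrected energies and geometries alike. Where does P4 go around the metal? At the start P4 stands opposite H5 on Co5, and at the end it stands beside H5. How does the alkene sit as H5 travels? The alkene starts turned across the bond from Co5 to H5 and has not fully lined up at the saddle point. Has H5 left Co5 by the saddle point, or does it still belong to the metal? C2-H5 moves from 1.59 Å at the transition state to 1.17 Å in the product form. Co5-H5 comes to 1.49 Å at the saddle point, against 1.46 Å in the reactant form and 1.74 Å in the product form. Does C2 let go of Co5 early? In the reactant form Co5-C2 is 2.05 Å, at the saddle point 2.08 Å, in the product form 2.20 Å. Has the alkene opened yet? C6-C2 goes from 1.40 Å in the reactant form to 1.41 Å at the saddle and to 1.50 Å in the product form. Does the metal keep its grip on C6? Co5-C6 is 2.06 Å at the saddle and 1.96 Å in the product form. What shape does the moving core take? At the saddle point the angle C6-Co5-H5 comes to 84°, and the angle Co5-H5-C2 measures 85° at the saddle. Does the carbon monoxide at C1 take part? Co5-C1 goes from 1.77 Å in the reactant form to 1.80 Å at the saddle point and to 1.76 Å in the product form. What does the step cost me? The scale is gas-phase electronic energy, from the first minimum. I read a barrier that comes to 10.0 kcal/mol. The barrier belongs to one starting conformer. Where does the step end up? The second minimum sits 1.3 kcal/mol above the first. Zero-point energy is missing from the electronic energies, and a hydrogen moves in this step. The complex was treated as a singlet throughout. Just this step of the cycle was computed. Forms with the ligands rearranged were not computed. No other reactive group of the molecule was examined. Which carbon ends on cobalt was set by the drawing and not found by the calculation.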